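`C[C:5](C)=[C:6](O)[CH:9](N)[OH:3]`

The ring in which the bonds change holds four atoms at the saddle point, C5, C6, C9 and O3, and it belongs to the step `C[C:5](C)=[C:6](O)[CH:9](N)[OH:3]>>C[C:5](C)([OH:3])/[C:6](O)=[CH:9]/N`. A carbon-oxygen bond forms, a carbon-oxygen bond breaks, a carbon-carbon single bond becomes a double bond and a carbon-carbon double bond becomes a single bond: this pattern the step shares with the other members of its class, steps that start from one molecule, all from two public data sets, all recomputed at one level. The class takes in which changing bonds share an atom and leaves out all else in a structure; in size the members go up to 10 non-hydrogen atoms. The reactant is an open-chain molecule of eight non-hydrogen atoms with one carbon-carbon double bond, C5-C6. C5 carries two methyl groups. C6, the other end of the double bond, carries a hydroxyl group and is joined by a single bond to C9. C9 is a saturated carbon with four different partners: C6, an amino nitrogen, one hydrogen atom and the hydroxyl oxygen O3. Among the carbons, O3 is bonded to C9 alone, and three bonds separate it from C5 as drawn. C5-O3 forms and C9-O3 breaks. In the same step, C5-C6 drops to a single bond and C6-C9 rises to a double bond. The product has its new carbon-carbon double bond between C6 and C9: C5 is now a saturated carbon bearing two methyl groups, O3 and C6, C6 bears its hydroxyl group and C9, and C9 bears the amino nitrogen and one hydrogen atom. Both barriers count from the minimum at the reactant end of the path, at B3LYP-D3(BJ)/def2-SVP, with geometries and harmonic frequencies of that level, as an ideal gas at 298.15 K and 1 atm; in this class one molecule passes through the saddle point. From electronic to Gibbs free energy a barrier adds three changes: zero-point energy, thermal enthalpy, and entropy times minus the temperature. A correction of -1.6 kcal/mol leads from this step's barrier of 55.5 kcal/mol in electronic energy to 53.9 kcal/mol in free energy. 284 of this class's steps give a median correction of -2.2 kcal/mol; their middle four fifths span -3.3 kcal/mol to -0.7 kcal/mol; the step told here lies inside that range. With only the electronic barrier of a further step in hand: take off 2.2 kcal/mol, keep 1.5 kcal/mol as margin; at least four of five counted steps lay inside. What the median correction gives here, 53.3 kcal/mol, misses the computed 53.9 kcal/mol by 0.6 kcal/mol: inside the margin.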